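`[OH+]=C([C:1](F)=[CH2:4])[C:8](C(F)(F)F)=[CH2:5]`

The bonds that have to change are C4-C5, C4-C1 and C8-C5, in the reaction `[OH+]=C([C:1](F)=[CH2:4])[C:8](C(F)(F)F)=[CH2:5]>>OC1=[C:8](C(F)(F)F)[CH2:5][CH2:4][C+:1]1F`. The step drawn here, read from left to right, is a Nazarov cyclisation. The reactant is an open-chain cation, a protonated ketone. Its central carbon is drawn with a double bond to the positively charged oxygen, which bears one hydrogen atom, and it has two carbon neighbours, C1 and C8. C1 carries a fluorine atom and a double bond to the methylene end C4. C8 carries a trifluoromethyl group and a double bond to the methylene end C5. The molecule therefore holds two carbon-carbon double bonds, one on either side of the central carbon, and no ring. C4 and C5 each bear two hydrogen atoms and are not bonded to each other. One bond forms: the new bond C4-C5 joins the two methylene ends. C4-C1 drops to a single bond, and C8-C5 drops to a single bond. No hydrogen atom moves, and the fluorine atom and the trifluoromethyl group stay on their carbons, so reactant and product are isomers with the same overall charge. The new bond closes a five-membered ring of C1, C4, C5, C8 and the central carbon. In this ring the central carbon bears a neutral hydroxy group and a double bond to C8, while C1 bears the fluorine atom and the formal positive charge. Counted from the reactant at its lowest located minimum: electronic energies, gas phase, geometries from B3LYP-D3(BJ)/def2-SVP throughout. This step's barrier is 19.3 kcal/mol at B3LYP-D3(BJ)/def2-SVP and 18.2 kcal/mol at ωB97M-V/def2-TZVP: it moves by -1.1 kcal/mol. The 130 steps of its class computed alike show -1.2 kcal/mol in the median for that change, eight of ten between -3.5 kcal/mol and +0.6 kcal/mol: this step lies inside that span. In eight of ten or more of these steps the class's median, added to the barrier at B3LYP-D3(BJ)/def2-SVP, gave the barrier at ωB97M-V/def2-TZVP to within 2.3 kcal/mol: on a next step of the class computed alike allow for that much. For this step the sum is 18.1 kcal/mol and the barrier at ωB97M-V/def2-TZVP 18.2 kcal/mol: 0.1 kcal/mol apart, within the allowance; with nothing added the two barriers lie 1.1 kcal/mol apart; this step is one of the 130 steps counted.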